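`C[N:8]1[C:9](=[O:3])[C:6](=O)[C:4](Cl)=[C:5]1c1ccc(Cl)cc1>>C/[N:8]=[C:5](\c1ccc(Cl)cc1)[C:4](Cl)=[C:6]=O.[C-:9]#[O+:3]`

`C[N:8]1[C:9](=[O:3])[C:6](=O)[C:4](Cl)=[C:5]1c1c(F)c(F)c(F)c(F)c1F>>C/[N:8]=[C:5](\c1c(F)c(F)c(F)c(F)c1F)[C:4](Cl)=[C:6]=O.[C-:9]#[O+:3]`

As drawn, from left to right, either reaction is a loss of carbon monoxide from a pyrrole-2,3-dione to an imidoylketene.

What stays the same in the 4-chlorophenyl member and the pentafluorophenyl member is the ring and the pair of bonds that break. Each reactant holds a five-membered ring of one nitrogen and four carbons. Around this ring the atoms run N8, C9, C6, C4 and C5, and C5 closes back onto N8. N8 carries a methyl group. C9 and C6 are neighbouring carbonyl carbons, with O3 on C9. C4 carries a chlorine atom and is doubly bonded to C5.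

Two bonds break, N8-C9 and C9-C6, and these are the two ring bonds of C9. C9 departs with O3 as carbon monoxide, and C9-O3 rises to a triple bond. The remaining atoms form an open chain, the imidoylketene, in which N8-C5 rises to a double bond, C4-C5 drops to a single bond and C6-C4 rises to a double bond. C4 keeps its chlorine atom, and C6 keeps its oxygen as the ketene end.

The one group that differs is the aryl ring on C5: a phenyl ring with a single chlorine atom at the para position in the 4-chlorophenyl member, and a phenyl ring with five fluorine atoms in the pentafluorophenyl member. C5 keeps this ring and both of its neighbours in the chain. The group therefore sits one atom away from N8, the atom at which N8-C9 breaks.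

Each structure is the one optimised at B3LYP-D3(BJ)/def2-SVP, whatever the level of its energy; the two barriers have the same kind of zero: the reactant at its lowest located minimum; all barriers here are electronic energies in the gas phase; two barriers that lie 1.0 kcal/mol or less apart count as too close to call.

At B3LYP-D3(BJ)/def2-SVP, the 4-chlorophenyl member has a barrier of 50.6 kcal/mol and the pentafluorophenyl member one of 48.2 kcal/mol: the pentafluorophenyl member has the lower barrier, by 2.4 kcal/mol.

The 4-chlorophenyl member's barrier stands at 45.6 kcal/mol and the pentafluorophenyl member's at 43.1 kcal/mol at B3LYP-D3(BJ)/def2-TZVP; the pentafluorophenyl member's is the lower by 2.5 kcal/mol.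

From B3LYP-D3(BJ)/def2-SVP to B3LYP-D3(BJ)/def2-TZVP the 4-chlorophenyl member's barrier moves by -5.0 kcal/mol and the pentafluorophenyl member's by -5.1 kcal/mol; the pentafluorophenyl member's barrier less the 4-chlorophenyl member's makes a gap of -2.4 kcal/mol before the change and of -2.5 kcal/mol after, a move of 0.1 kcal/mol.

Across 218 counted pairs of 155 reactions in this class, a single barrier moves by a median of 5.1 kcal/mol, the gap of a pair by a median of 0.3 kcal/mol, signs left aside; eight of ten gaps stay within 0.5 kcal/mol; 152 of the pairs have a gap that is called at B3LYP-D3(BJ)/def2-SVP: at B3LYP-D3(BJ)/def2-TZVP the order is kept in 139 of these, turned round in none and too close to call in 13; this pair is one of those counted.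

If a further pair of this class is in question, carry the gap over from B3LYP-D3(BJ)/def2-SVP to B3LYP-D3(BJ)/def2-TZVP unchanged and allow 0.5 kcal/mol, which covers eight cases of ten; a barrier by itself moves by 5.1 kcal/mol in the median, at least twice as far as a gap (0.3 kcal/mol); what is counted is what the change of level does to a pair's gap, not the error of either level.

This pair's gap moves by 0.1 kcal/mol, within the allowance of 0.5 kcal/mol; and the order stands: the lower barrier is the pentafluorophenyl member's at B3LYP-D3(BJ)/def2-SVP and at B3LYP-D3(BJ)/def2-TZVP.

How often such an estimate holds was counted on some computed cases of the class; for further cases it may hold less often.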